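Look at the diene of the first member, `C[C:2]1=[CH:4][CH:7]=[CH:5]C1`. Its end carbon C2 carries a methyl group, and the other end of the diene, C5, carries only hydrogen. Now look at the second member, `COC(=O)[C:2]1=[CH:4][CH:7]=[CH:5]C1`. The same carbon C2 carries a methoxycarbonyl group, and nothing else in the diene differs. Both dienes meet the same aldehyde, `CC(=O)OC[CH:3]=[O:6]`, which has an acetoxymethyl group on its carbonyl carbon C3.

What happens to these atoms? The first member shows it as drawn: `C[C:2]1=[CH:4][CH:7]=[CH:5]C1.CC(=O)OC[CH:3]=[O:6]>>CC(=O)OC[C@H:3]1[C@:2]2(C)C[C@@H:5]([CH:7]=[CH:4]2)[O:6]1`. Two bonds form, C2-C3 and C5-O6. The carbonyl bond C3-O6 drops to a single bond. C4-C7 rises to a double bond, while C2-C4 and C7-C5 each drop to a single bond. The group that was changed therefore stands directly on an atom that gains a bond.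

What would you expect from the structures alone? The forecaster reasoned that the methyl group would donate weakly to the diene and make it a better nucleophile toward the carbonyl carbon. It also thought that this group would steady positive character at C2. The methoxycarbonyl group should do the opposite and draw electron density out of the diene. The forecaster argued that the conjugation of that group with the diene would be lost on the way to the transition state. The forecaster concluded that the methyl member would have the lower barrier by a clear gap.

Unless something else is named, barriers are counted from the separated molecules and given in electronic energy, in the gas phase, at ωB97M-V/def2-TZVP//B3LYP-D3(BJ)/def2-SVP. The blind forecast that the methyl member would have the lower barrier does not hold: the barrier in electronic energy above the separated molecules at ωB97M-V/def2-TZVP//B3LYP-D3(BJ)/def2-SVP in the gas phase for the methyl member, 18.6 kcal/mol, is higher than that for the methoxycarbonyl member, 16.9 kcal/mol. As for the size of the gap, the blind forecast of 3.0 kcal/mol for the gap by which the methyl member would lie below the other, both barriers taken in electronic energy above the separated molecules at ωB97M-V/def2-TZVP//B3LYP-D3(BJ)/def2-SVP in the gas phase, came out 4.7 kcal/mol too large. Going from the methyl member to the other, the barrier in electronic energy above the separated molecules at ωB97M-V/def2-TZVP//B3LYP-D3(BJ)/def2-SVP in the gas phase of the methoxycarbonyl member lies 1.7 kcal/mol below that of the methyl member. Put another pair of barriers beside these: the barrier in electronic energy above the separated molecules at B3LYP-D3(BJ)/def2-SVP in the gas phase for the methoxycarbonyl member, 12.6 kcal/mol, is lower than that for the methyl member, 15.6 kcal/mol.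

What do the two transition states look like? Start at C2, where the group sits, and take the new bond there. C2-C3 at the transition state of the methyl member, 1.97 Å, is shorter than that bond at the transition state of the methoxycarbonyl member, 2.03 Å. How far has that bond come? By bond order is meant the Wiberg bond order in the IAO basis, at B3LYP-D3(BJ)/def2-SVP. On that measure, the share of its change in bond order that C2-C3 has made at the transition state of the methyl member, 52%, and that at the transition state of the methoxycarbonyl member, 51%, are about the same.

Now take the other new bond, at the opposite end of the diene. C5-O6 at the transition state of the methyl member, 2.06 Å, is longer than that bond at the transition state of the methoxycarbonyl member, 1.94 Å. And its progress? The share of its change in bond order that C5-O6 has made at the transition state of the methyl member, 38%, is smaller than that at the transition state of the methoxycarbonyl member, 45%.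

Where do the two saddle points stand on the path? The transition state is central in both members. And where does the step end? The reaction energy in electronic energy between the separate, relaxed molecules of the two sides at ωB97M-V/def2-TZVP//B3LYP-D3(BJ)/def2-SVP in the gas phase for the methyl member, -13.2 kcal/mol, is lower than that for the methoxycarbonyl member, -12.0 kcal/mol.

And the C5-O6 distance at the transition state, does it go along with the barrier here?

In this pair the lower barrier in electronic energy above the separated molecules at ωB97M-V/def2-TZVP//B3LYP-D3(BJ)/def2-SVP in the gas phase goes with the shorter C5-O6 distance at the transition state.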